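`CC(=O)c1ccc([S@:4](=O)[O:9][CH2:7][C:1](C)=[CH2:8])cc1`

The ring of atoms in which the bonds change is the five-membered ring of S4, O9, C7, C1 and C8 at the saddle point of this reaction: `CC(=O)c1ccc([S@:4](=O)[O:9][CH2:7][C:1](C)=[CH2:8])cc1>>CC(=O)c1ccc([S:4](=O)([CH2:8][C:1](C)=[CH2:7])=[O:9])cc1`.

The step drawn here, read from left to right, is a [2,3] rearrangement of an allyl sulfinate to an allyl sulfone.

What is the reactant? It is a sulfinate ester. Its sulfur, S4, is drawn with a defined configuration and bears one doubly bonded oxygen, a benzene ring and the single-bonded oxygen O9. An acetyl group stands on that benzene ring, para to S4. O9 is bonded to C7, a methylene carbon, and C7 is joined to C1. C1 carries a methyl group and a double bond to C8, the terminal methylene carbon of the alkene.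

Which bonds change between these atoms? C8-S4 forms, joining the terminal alkene carbon to sulfur. C7-O9 breaks, parting the methylene carbon from its oxygen. The drawn orders of three further bonds change as well: C8-C1 drops to a single bond, C1-C7 rises to a double bond, and O9-S4 rises to a double bond.

What does each reacting atom bear in the product? S4 now bears two doubly bonded oxygens, the benzene ring and C8. C7 is now the terminal methylene carbon of the alkene, and C8 is the methylene carbon on sulfur.

B3LYP-D3(BJ)/def2-SVP, gas phase, for energies, geometries and harmonic frequencies alike; in this class one molecule passes through the saddle point, and both barriers count from the reactant at its lowest located minimum.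

No vibration is ever at rest; what all of them keep at absolute zero is the zero-point energy, and its change enters the barrier.

A barrier of 34.9 kcal/mol with zero-point energy stands beside this step's electronic barrier of 36.1 kcal/mol: the correction is -1.2 kcal/mol.

98 steps counted for the class: a median correction of -1.2 kcal/mol, four in five between -1.5 kcal/mol and -0.9 kcal/mol; this step's correction lies inside that range.

Expect a further step's barrier with zero-point energy to be its electronic barrier less 1.2 kcal/mol, with a margin of 0.3 kcal/mol, as in at least four of five counted steps of the class.

Here: 36.1 kcal/mol less 1.2 kcal/mol leaves 34.9 kcal/mol, against 34.9 kcal/mol computed: 0.0 kcal/mol apart, inside the margin.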